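Each carbon of the triple bond in `[CH:2]#[CH:4]` carries one hydrogen, and the boron of `C[B:3](Cl)[Cl:7]` carries a methyl group and two chlorines, one of them Cl7. The step under discussion is `[CH:2]#[CH:4].C[B:3](Cl)[Cl:7]>>C[B:3](Cl)/[CH:2]=[CH:4]\[Cl:7]`. The step drawn here, read from left to right, is a haloboration of an alkyne, boron and the halogen adding to one side over four centres. On the reactant side stand acetylene, whose carbons are C2 and C4, and methylboron dichloride, whose boron is B3. On the product side stands a vinylboron chloride, in which the vinyl group is attached to boron through C2 and has a chlorine on C4. Two bonds are new on the product side: C2-B3, between boron and one former alkyne carbon, and C4-Cl7, between the other such carbon and the chlorine that was on boron. One bond is gone: B3-Cl7, which leaves B3 with a single chlorine in the product. C2-C4 is a triple bond in acetylene and a double bond in the product. As drawn, B3 and Cl7 stand cis to each other across that double bond. A single level serves throughout, B3LYP-D3(BJ)/def2-SVP in the gas phase, for geometries and harmonic frequencies too; throughout this class two molecules become one; a reaction energy here is the product side's energy less the reactant side's, taken between the separate, relaxed molecules of the two sides; free energies are for ideal gases at 298.15 K, each species at 1 atm. This step's reaction energy: -22.0 kcal/mol in electronic energy, -8.7 kcal/mol in free energy; the correction is +13.3 kcal/mol. By itself the entropy term is +10.7 kcal/mol: of two molecules' translation and rotation only one molecule's is left in the product; the remaining +2.6 kcal/mol of the correction comes from zero-point energy and thermal enthalpy. Taking every class together, over 22,021 computed steps in which two molecules become one, none larger than 28 non-hydrogen atoms, around a median of +18.1 kcal/mol, four in five of the corrections lie from +16.1 kcal/mol to +19.7 kcal/mol; a step of an unknown class can go by this: add 18.1 kcal/mol to its electronic reaction energy, give or take 2.0 kcal/mol. That count is mostly of cycloadditions, though, and a whole class of any kind can lie outside its margin, often at about 15 kcal/mol. In this class by itself 62 steps are counted: a median correction of +13.7 kcal/mol, with four in five from +12.6 kcal/mol to +14.6 kcal/mol; this step's own correction lies inside that range. On a further step of the class the estimate of the reaction energy in free energy is its electronic reaction energy plus 13.7 kcal/mol, give or take 1.1 kcal/mol, that range's farthest reach from its median; such a margin covers the correction alone and says nothing of how accurate either reaction energy is. This step by the coarser rule: -3.9 kcal/mol, against -8.7 kcal/mol from the calculation, a gap of 4.8 kcal/mol, outside that rule's margin of 2.0 kcal/mol. Worked with the class's median, -22.0 kcal/mol plus 13.7 kcal/mol comes to -8.3 kcal/mol, 0.4 kcal/mol from the computed -8.7 kcal/mol, inside the class's margin of 1.1 kcal/mol; of the two the class's rule lands nearer.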